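Which bonds change in the step `COC[CH2:5][OH:7].C1CC[C:1](=[O:4])C1>>COC[CH:5]=[O:7].C1CC[CH:1]([OH:4])C1`, and how high is its barrier?

The alcohol `COC[CH2:5][OH:7]` is a primary alcohol. Its reacting carbon C5 is a methylene carbon that bears the hydroxyl group of O7 and H7, the hydrogen H5, a further hydrogen that takes no part, and a neighbouring methylene group, which in turn carries a methoxy group. The ketone `[O:4]=[C:1]1CCCC1` is cyclopentanone, with a ring of five carbon atoms. Its reacting carbon C1 is the carbonyl carbon, double-bonded to O4, flanked by two ring methylene groups and bearing no hydrogen.

The step drawn here, read from left to right, is an uncatalysed transfer of two hydrogens from an alcohol to a carbonyl group.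

Each of the two hydrogens passes between a matching pair of atoms. H5 leaves C5 for C1: H5-C5 breaks and H5-C1 forms. H7 leaves O7 for O4: O7-H7 breaks and H7-O4 forms. H5 therefore travels from carbon to carbon, and H7 from oxygen to oxygen. C5 and O7 each give up a hydrogen, and C5-O7 rises to a double bond. C1 and O4 each take one up, and C1-O4 drops to a single bond. Neither the methoxy group nor any bond of the ring appears among the changes.

New on the right are methoxyacetaldehyde `COC[CH:5]=[O:7]`, in which C5 is the aldehyde carbon and bears O7, one hydrogen and the methylene group, and cyclopentanol `[OH:4][CH:1]1CCCC1`, in which C1 bears the former H5, the hydroxyl group of O4 and the former H7, and its two ring neighbours.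

Barriers from the separated molecules, in electronic energy, in the gas phase, on geometries optimised at B3LYP-D3(BJ)/def2-SVP. The barrier of this step: 23.6 kcal/mol at B3LYP-D3(BJ)/def2-SVP; 29.1 kcal/mol at B3LYP-D3(BJ)/def2-TZVP; the move, +5.5 kcal/mol. That move has a median of +5.4 kcal/mol in its class (51 steps computed alike) and runs from +4.7 kcal/mol to +6.1 kcal/mol in eight of ten: this step lies inside that span. The barrier at B3LYP-D3(BJ)/def2-SVP with the class's median added came within 0.7 kcal/mol of the barrier at B3LYP-D3(BJ)/def2-TZVP in eight of ten or more of these steps: allow for as much on a next step of the class. For this step too the sum came within the allowance: 29.0 kcal/mol, 0.1 kcal/mol from its barrier at B3LYP-D3(BJ)/def2-TZVP; without the median added the miss is 5.5 kcal/mol; this step is itself among the 51 steps counted.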